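`CC[C:1]#[N+:9][CH2-:5].c1cncc([C:4]#[CH:3])c1`

We have two bonds to make on this board, C1-C3 and C5-C4, and nothing drawn as breaking: `CC[C:1]#[N+:9][CH2-:5].c1cncc([C:4]#[CH:3])c1>>CC[C:1]1=[N:9][CH2:5][C:4](c2cccnc2)=[CH:3]1`. The step drawn here, read from left to right, is a 1,3-dipolar cycloaddition of a nitrile ylide to an alkyne. Let us read the drawing. C1 carries the ethyl group and C4 carries the pyridine ring. C3-C4 and C1-N9 are drawn triple on the left and double on the right. The product has a five-membered ring.

Both new bonds belong to one saddle point in the calculation. How high is that saddle point? And once we speak of its height, which number do we mean, and from where do we count it? To fix our footing, unless the sentence names something else, read every energy as electronic energy at ωB97M-V/def2-TZVP on geometries from B3LYP-D3(BJ)/def2-SVP in the gas phase and every barrier as measured from the separated molecules. On that footing, the saddle point stands at a barrier of 7.2 kcal/mol in electronic energy above the separated molecules at ωB97M-V/def2-TZVP//B3LYP-D3(BJ)/def2-SVP in the gas phase.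

Now we walk from one kind of energy to the next. With zero-point energy included, we write down a barrier of 7.7 kcal/mol in electronic energy with zero-point energy above the separated molecules at ωB97M-V/def2-TZVP//B3LYP-D3(BJ)/def2-SVP in the gas phase. In enthalpy, the board shows a barrier of 7.6 kcal/mol in enthalpy above the separated molecules at ωB97M-V/def2-TZVP//B3LYP-D3(BJ)/def2-SVP in the gas phase. Turning to free energy, the saddle point stands at a barrier of 18.9 kcal/mol in free energy (harmonic, 1 atm) above the separated molecules at ωB97M-V/def2-TZVP//B3LYP-D3(BJ)/def2-SVP in the gas phase. Handling the low modes differently brings us to a barrier of 20.4 kcal/mol in free energy (low modes after Grimme, 1 atm) above the separated molecules at ωB97M-V/def2-TZVP//B3LYP-D3(BJ)/def2-SVP in the gas phase.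

The standard state of a free energy for dissolved molecules is the reference concentration at which each species is counted. With the harmonic treatment on that footing, we have a barrier of 17.0 kcal/mol in free energy (harmonic, 1 M) above the separated molecules at ωB97M-V/def2-TZVP//B3LYP-D3(BJ)/def2-SVP in the gas phase. With the low-mode treatment, the entry is a barrier of 18.5 kcal/mol in free energy (low modes after Grimme, 1 M) above the separated molecules at ωB97M-V/def2-TZVP//B3LYP-D3(BJ)/def2-SVP in the gas phase.

Let us keep the same geometries and go back to bare electronic energy. What do other levels give? Side by side, the barrier in electronic energy above the separated molecules in the gas phase, always with the saddle point and the minima on both sides as optimised at B3LYP-D3(BJ)/def2-SVP, comes to 3.4 kcal/mol at B3LYP-D3(BJ)/def2-SVP, 2.3 kcal/mol at B3LYP-D3(BJ)/6-31G(d), 4.9 kcal/mol at M06-2X/6-31G(d), 3.7 kcal/mol at PBE0-D3(BJ)/def2-TZVP and 7.2 kcal/mol at ωB97M-V/def2-TZVP. We can also measure each one against the level of the geometries. For the first pair, going from B3LYP-D3(BJ)/def2-SVP to B3LYP-D3(BJ)/6-31G(d)//B3LYP-D3(BJ)/def2-SVP, in electronic energy in the gas phase, lowers the barrier, counted from the separated molecules, by 1.1 kcal/mol. For the next, going from B3LYP-D3(BJ)/def2-SVP to M06-2X/6-31G(d)//B3LYP-D3(BJ)/def2-SVP, in electronic energy in the gas phase, raises the barrier, counted from the separated molecules, by 1.5 kcal/mol. And for the third, going from B3LYP-D3(BJ)/def2-SVP to PBE0-D3(BJ)/def2-TZVP//B3LYP-D3(BJ)/def2-SVP, in electronic energy in the gas phase, moves the barrier, counted from the separated molecules, by 0.3 kcal/mol: the two values count as about the same.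

What happens to the barrier once a continuum surrounds the molecules? To start, the barrier, counted from the separated molecules, moves by 0.6 kcal/mol on the way from the gas phase into a conductor-like polarizable continuum model of toluene, at B3LYP-D3(BJ)/def2-SVP, in electronic energy: the two values count as about the same. Next, the barrier, counted from the separated molecules, moves by 1.0 kcal/mol on the way from the gas phase into the SMD (solvation model based on density) continuum model of toluene, at B3LYP-D3(BJ)/def2-SVP, in electronic energy: the two values count as about the same. Then, the barrier, counted from the separated molecules, moves by 1.0 kcal/mol on the way from the gas phase into a conductor-like polarizable continuum model of acetonitrile, at B3LYP-D3(BJ)/def2-SVP, in electronic energy: the two values count as about the same. Finally, the barrier, counted from the separated molecules, rises by 1.2 kcal/mol on the way from the gas phase into the SMD (solvation model based on density) continuum model of acetonitrile, at B3LYP-D3(BJ)/def2-SVP, in electronic energy.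

Where does the step lead once the ring is closed? The step shows a -89.6 kcal/mol reaction energy in electronic energy between the minima at the two ends of the path at B3LYP-D3(BJ)/def2-SVP in the gas phase. It also has a -93.4 kcal/mol reaction energy in electronic energy between the minima at the two ends of the path at ωB97M-V/def2-TZVP//B3LYP-D3(BJ)/def2-SVP in the gas phase.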